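On seeing `N#Cc1ccc([N:5]=[N+:7]=[N-:6])cc1.C[C:9]#[C:4]CO>>C[c:9]1[n:5](-c2ccc(C#N)cc2)[n:7][n:6][c:4]1CO`, the forecaster thought at once that this step should be slow. The step drawn here, read from left to right, is a 1,3-dipolar cycloaddition of an azide to an alkyne. Partner A is `N#Cc1ccc([N:5]=[N+:7]=[N-:6])cc1`, which bears N5, N6 and N7, and partner B is `C[C:9]#[C:4]CO`, which bears C4 and C9.

What can be read off the drawing? N5 carries the aryl ring with its cyano group, N6 is the terminal nitrogen, and N7 stands between them. C9 carries the methyl group and C4 the hydroxymethyl group. Two bonds form, N5-C9 and N6-C4. They close a product ring of five atoms: N5, N7, N6, C4 and C9.

How high should the barrier be? The forecaster reasoned that partner B offered no strong donor or acceptor group to narrow the gap between the frontier orbitals. The cyano group should make partner A somewhat poorer in electrons, and that should help partner B donate into it. The forecaster thought that partner B would donate only weakly. The forecaster judged from these points what the climb from the complex would cost.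

Which forming bond should be the shorter at the transition state? The forecaster reasoned that N5 would be the more nucleophilic centre of partner A and N6 the more electrophilic one. C4 was expected to be slightly poorer in electrons on its hydroxymethyl side. The forecaster expected the aryl-bearing N5 to approach C9 first. N5-C9 should therefore be somewhat shorter at the transition state, and N6-C4 should be a bit longer.

Where on the path should the saddle point lie? The forecaster thought that the forming bonds would still be long there and the new ring only partly developed. It concluded that the transition state would be central.

Now the calculation. Unless the sentence names something else, read every energy as free energy (low modes after Grimme, 1 atm) at ωB97M-V/def2-TZVP on geometries from B3LYP-D3(BJ)/def2-SVP in the gas phase and every barrier as measured from the complex of the two partners. The path has a single stage.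

What does it cost to reshape the partners? The electronic distortion energy of partner B at B3LYP-D3(BJ)/def2-SVP in the gas phase, 9.7 kcal/mol, is smaller than that of partner A, 20.0 kcal/mol. Set against that cost stands an electronic interaction energy of -17.6 kcal/mol between the two distorted partners at the transition state at B3LYP-D3(BJ)/def2-SVP in the gas phase. The 20.0 kcal/mol of electronic energy to distort partner A, the 9.7 kcal/mol of electronic energy to distort partner B and the electronic interaction energy of -17.6 kcal/mol between them add up to the barrier of 12.1 kcal/mol in electronic energy above the separated molecules at B3LYP-D3(BJ)/def2-SVP in the gas phase.

The calculation settles the height of the step at a barrier of 26.0 kcal/mol in free energy (low modes after Grimme, 1 atm) above the complex of the two partners at ωB97M-V/def2-TZVP//B3LYP-D3(BJ)/def2-SVP in the gas phase. The blind forecast of 27.0 kcal/mol for the barrier in free energy (low modes after Grimme, 1 atm) above the complex of the two partners at ωB97M-V/def2-TZVP//B3LYP-D3(BJ)/def2-SVP in the gas phase proved 1.0 kcal/mol too high, which counts as a hit. Across the whole path stands a reaction energy of -59.1 kcal/mol in free energy (low modes after Grimme, 1 atm) between the minima at the two ends of the path at ωB97M-V/def2-TZVP//B3LYP-D3(BJ)/def2-SVP in the gas phase.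

Next comes the geometry of the saddle point. The optimised structure has N5-C9 measuring 2.35 Å at the transition state. The forecast of 2.12 Å for N5-C9 proved 0.23 Å too short. On the other side of the forming ring stands N6-C4 measuring 2.07 Å. The forecast of 2.25 Å for N6-C4 proved 0.18 Å too long. The product end of the path holds N5-C9 measuring 1.38 Å at the product end of the path and N6-C4 measuring 1.37 Å.

What motion carries the molecules across the saddle point? The computed structure has a single imaginary frequency of 357i cm-1. Of the stretching of the two forming bonds in the imaginary mode, N6-C4 makes up 76%.

Does charge pass between the partners? Bond orders are Wiberg bond orders in the IAO basis and charges are IAO charges, at B3LYP-D3(BJ)/def2-SVP. Partner A has taken up 0.11 e of charge at the transition state, and partner B has given up 0.11 e of charge at the transition state.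

How far have the bonds come? The two forming bonds appear as N5-C9 with a bond order of 0.22 at the transition state and N6-C4 with a bond order of 0.34. Inside the partners stand N5-N7 with a bond order of 1.42, N7-N6 with a bond order of 2.07 and C9-C4 with a bond order of 2.45. The two forming bonds have made 22% of their change in bond order on average. The blind forecast that the transition state would be central does not hold: the saddle point is early.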